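`[C@@H:3]1([N:1](C(=O)N2CCOCC2)C)[CH2:7][CH2:4][C@@H:6]([CH2:8][CH2:2]1)[C@H:5](C(=O)O)NS(=O)(=O)c1ccc(-c2ccc(cc2)OC)cc1`

C6 carries C5, a carbon that bears the carboxylic acid and the sulfonamide nitrogen, and the methoxy-capped biaryl sulfonyl group extends from that nitrogen. C3, across the ring from C6, carries N1, a urea nitrogen with a methyl group and a carbonyl leading to a morpholine.

`[C@@H:3]1([N:1](C(=O)N2CCOCC2)C)[CH2:7][CH2:4][C@@H:6]([CH2:8][CH2:2]1)[C@H:5](C(=O)O)NS(=O)(=O)c1ccc(-c2ccc(cc2)OC)cc1`

The moving part is the carbocycle C6-C4-C7-C3-C2-C8, and both groups hang from it at opposite ring positions. What happens here is a cyclohexane ring leaving its chair. The chair is the one in which C5 on C6 is axial and N1 on C3 is equatorial. The path starts from this chair, which need not be the lower one. Geometries and energies come from a neural network potential, OrbMol v2. From the chair the ring moves to a twist-boat.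

The forecaster read the ring as the cis isomer and judged that C5, a branched and heavily loaded carbon, was already strained in its axial seat on C6 through gauche contacts and close approaches to axial hydrogens, while N1 rested comfortably equatorial. It reasoned that leaving the chair would carry C5 towards a pseudo-equatorial position and release part of that strain, with N1 staying roughly equatorial-like. A cis pair also seemed to suit a twist form, since both groups could point outward. The forecaster therefore placed both the barrier and the end energy below those of the unsubstituted ring, the end energy further below, as the relief would be complete only in the twist-boat. Eclipsing near the substituted carbons in the flattened transition region was taken to offset part of the gain at the barrier. An approach of the acid to the urea carbonyl in a boat-like shape was allowed only a small gas-phase bonus. The forecaster settled on a barrier a little under the parent value.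

The potential aims to copy ωB97M-V with def2-TZVPD. At the top the total pucker of the ring comes to 0.56 Å; it is 0.57 Å in the chair and 0.77 Å in the twist-boat. Values are gas-phase electronic energy, counted from the starting minimum. The path passes over a barrier of 11.1 kcal/mol. One starting conformer lies behind the barrier. The guess for the barrier, 9.5 kcal/mol, proved 1.6 kcal/mol too low. Counted from the start, the final form is 6.5 kcal/mol higher. The twist-boat holds the ring behind a return barrier of 4.6 kcal/mol. For end minus start the guess was 4.0 kcal/mol, 2.5 kcal/mol too low. This is the first leg of a ring inversion; the way on to the other chair was not computed.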